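How far along its path does the saddle point of this step lie, and where does that place it among the steps of its class? Start at the reactant end of the path, before any bond has started to change, with the reaction as drawn: `C[B:5](C)[CH2:1]/[CH:8]=[CH:2]\C1CCC1>>C[B:5](C)[C@@H:2](C1CCC1)[CH:8]=[CH2:1]`. The step drawn here, read from left to right, is a 1,3-borotropic shift of an allylboron compound.

The reactant, `CB(C)C/C=C\C1CCC1`, is one neutral molecule, and the product, `C=C[C@@H](B(C)C)C1CCC1`, is an isomer of it: the same atoms, joined in a different order. Nothing else takes part in the step, and neither structure is drawn with a formal charge.

The boron atom B5 carries two methyl groups, and these stay on it in both structures. Its third bond in the reactant goes to C1, a methylene carbon. C1 is joined to C8, which bears one hydrogen, and C8 is joined by a double bond to C2. C2 bears one hydrogen and the cyclobutyl group. Boron therefore sits at the end of the three-carbon chain opposite the cyclobutyl group. That group is a ring of four carbons, and it stays as drawn in both structures.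

One bond forms, one breaks, and two change their order. B5-C2 forms, a new bond from boron to the carbon that bears the cyclobutyl group. B5-C1 breaks, so the methylene carbon is freed from boron. C1-C8 rises to a double bond. C8-C2 drops to a single bond. Boron thus passes from C1 to C2 across the chain, while C8 stays in the middle with the same two carbon neighbours and its one hydrogen.

At C1, the carbon that boron leaves, the other substituents are two hydrogens and C8. At C2, the carbon that boron reaches, they are one hydrogen, the cyclobutyl group and C8. In the product, C1 and C8 make up a vinyl group, with C1 as its terminal methylene carbon. C2 then carries boron, hydrogen, the cyclobutyl group and the vinyl group. It is a stereocentre, drawn with one configuration, and the reactant has no stereocentre.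

At B3LYP-D3(BJ)/def2-SVP in the gas phase: electronic energies, counted from the minimum at the reactant end of the path; a bond's progress is the share made of its change in Wiberg bond order between the path's two ends. 17.0 kcal/mol up to the saddle point, +2.8 kcal/mol from end to end of the path. The saddle point in numbers: B5-C2 1.84 Å (bond order 0.58) and B5-C1 1.83 Å (bond order 0.58). At the saddle point the two forming and breaking bonds have come 50% of their way on the mean; its class, 135 steps computed alike, has a median of 54%, with eight of ten from 49% to 59%: this step lies at the lower edge of that span, within a point of its end. These steps split at their median reaction energy, +4.5 kcal/mol: the less uphill half has its saddle points at a median of 52%, the other half at 54%: 2 points apart, the less uphill half the less far along, but step by step the tie is weak (a correlation of +0.49 between reaction energy and progress; under +0.50): in this class the two halves do not part clearly; this step is of the less uphill half. Three classes computed alike, in the order of their median reaction energies, each with that median and with the median of how far the bonds have come at its saddle points: 104 steps of the kind a 1,5-electrocyclisation of an N-vinyl nitrile imine: -39.9 kcal/mol, 26%; 97 steps of the kind a [3,3]-sigmatropic rearrangement of an allylic imidate to an amide (the Overman type): -19.2 kcal/mol, 45%; this step's own class, 135 steps: +4.5 kcal/mol, 54%. In this step's class the bonds have come within 5 points of the class's median in eight of ten or more of the steps: so much to allow for on a next step of the class. At the more reliable ωB97M-V/def2-TZVP the median reaction energy for the 1,5-electrocyclisation of an N-vinyl nitrile imine would be about -51 kcal/mol in place of -39.9 kcal/mol.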